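A: Begin with what the forecaster could see: the structures, the bonds that change, the level and the medium. It saw no number of the calculation. The step as drawn is `COC[C:6]1=[CH:7][CH:4]=[CH:8][C@H:2]1[SiH3:3]>>COC[C:6]1=[CH:2][C@H:8]([SiH3:3])[CH:4]=[CH:7]1`.

B: Read it off for me. Where does the silyl group sit?

A: The ring has five carbon atoms. C2 carries Si3 and a hydrogen, and it is bonded to C6 and C8. C6 carries the methoxymethyl group. On the right of the arrow, Si3 stands on C8. As drawn, from left to right, this step is a [1,5]-sigmatropic shift of a silyl group around a cyclopentadiene ring.

B: Which bonds are involved?

A: The Si3-C8 bond forms and the Si3-C2 bond breaks. C2-C6 rises to a double bond and C4-C7 rises to a double bond. C8-C4 drops to a single bond and C7-C6 drops to a single bond.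

B: What did the forecaster make of the migrating group?

A: The forecaster reasoned that the large and diffuse valence orbitals of silicon would bridge C2 and C8 comfortably. The forecaster pictured the silicon above the C2-C8 bond with a partial bond to each carbon.

B: And the height of the barrier?

A: The forecaster argued that silyl walks around such a ring should go much more easily than hydrogen or alkyl shifts. It should then have a low barrier in free energy.

B: Does the methoxymethyl group change that?

A: The forecaster judged that group too remote from the silicon to influence the barrier strongly.

B: And the look of the saddle point?

A: The forecaster argued that a shift of this degenerate type should be symmetric in its intrinsic shape. The forecaster expected a small driving force and a central transition state.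

B: What about the two silicon-carbon distances?

A: They should be nearly equal, each stretched beyond a normal silicon-carbon single bond. The forecaster expected the breaking bond to C2 to be marginally shorter than the forming bond to C8.

B: Then to the calculation. How high is the climb?

A: One convention covers the energies: energies are given in free energy (low modes after Grimme, 1 atm) at B3LYP-D3(BJ)/def2-SVP in the gas phase, unless something else is named, and a barrier is counted from the minimum at the reactant end of the path. The calculation gives a 13.5 kcal/mol barrier in free energy (low modes after Grimme, 1 atm) above the minimum at the reactant end of the path at M06-2X/6-311+G(d,p)//B3LYP-D3(BJ)/def2-SVP in the gas phase. Beside it stands a 13.6 kcal/mol barrier in free energy (low modes after Grimme, 1 atm) above the minimum at the reactant end of the path at ωB97M-V/def2-TZVP//B3LYP-D3(BJ)/def2-SVP in the gas phase. Next comes a 15.0 kcal/mol barrier in free energy (low modes after Grimme, 1 atm) above the minimum at the reactant end of the path at B3LYP-D3(BJ)/def2-TZVP//B3LYP-D3(BJ)/def2-SVP in the gas phase.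

B: And on the convention you just named?

A: There the climb comes out as a 15.8 kcal/mol barrier in free energy (low modes after Grimme, 1 atm) above the minimum at the reactant end of the path at B3LYP-D3(BJ)/def2-SVP in the gas phase. The blind forecast of 14.0 kcal/mol for the barrier in free energy (low modes after Grimme, 1 atm) above the minimum at the reactant end of the path at B3LYP-D3(BJ)/def2-SVP in the gas phase lies 1.8 kcal/mol under the calculated value and counts as a hit.

B: And the balance of the whole step?

A: The calculation has a reaction energy of 1.6 kcal/mol in free energy (low modes after Grimme, 1 atm) between the minima at the two ends of the path at B3LYP-D3(BJ)/def2-SVP in the gas phase.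

B: Now the silicon. Where does it stand at the saddle point?

A: C2 carries Si3, with an Si3-C2 distance of 1.92 Å at the reactant end of the path. The optimised saddle point shows an Si3-C2 distance of 2.16 Å at the transition state. The forecast of 2.14 Å for Si3-C2 is 0.02 Å shorter than the calculated value and counts as a hit.

B: And the bond on the other side?

A: The new contact to C8 stands at an Si3-C8 distance of 2.14 Å. The forecast of 2.19 Å for Si3-C8 is 0.05 Å longer than the calculated value and counts as a hit. The path ends with an Si3-C8 distance of 1.92 Å at the product end of the path.

B: Side by side at the saddle point?

A: Si3-C8 at the transition state, 2.14 Å, and Si3-C2, 2.16 Å, are about the same.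

B: What do the atoms carry meanwhile?

A: For the scales used from here on, the bond orders are of Wiberg's kind, in the IAO basis and the charges are IAO charges. At the silicon, the pair is Si3 with a charge of 0.65 e at the reactant end of the path beside Si3 with a charge of 0.69 e at the transition state. The carbon that lets go gives C2 with a charge of -0.36 e at the reactant end of the path beside C2 with a charge of -0.24 e at the transition state. The carbon that receives the silicon gives C8 with a charge of -0.15 e at the reactant end of the path beside C8 with a charge of -0.25 e at the transition state.

B: And the bonds themselves?

A: The two silicon contacts show a bond order of 0.45 for Si3-C8 and a bond order of 0.41 for Si3-C2. In the ring, the saddle point has a bond order of 1.33 for C2-C6 and a bond order of 1.46 for C4-C7. Beside them stand a bond order of 1.32 for C8-C4 and a bond order of 1.40 for C7-C6.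

B: How far have the two silicon bonds come?

A: Si3-C8 has made 52% of its change in bond order. Si3-C2 has made 52% of its change in bond order. On average the two forming and breaking bonds stand at 52% of their change in bond order. The blind forecast that the transition state would be central holds: the saddle point is central.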